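Note to self, read the drawing first: `COC[C:7]1=[CH:1][CH:6]=[CH:3][C@:4]1(C)[CH:5]=O>>COC[C@@:7]1([CH:5]=O)[CH:1]=[CH:6][CH:3]=[C:4]1C`. C4 is the saturated ring carbon in the reactant and carries a methyl group and the formyl carbon C5. C7 sits next to it in the ring and bears the methoxymethyl group. The ring holds five carbons. C1, C6 and C3 each carry one hydrogen, with double bonds C7-C1 and C6-C3 as drawn. On the right-hand side C7 is the saturated carbon, with the methoxymethyl group and C5 on it, and C4 keeps its methyl group in a double bond to C3. The bonds as drawn: C5-C7 forms and C5-C4 breaks. In the ring, C4-C3 and C1-C6 each rise to a double bond, while C7-C1 and C6-C3 each drop to a single bond.

As drawn, from left to right, this step is a [1,5]-sigmatropic shift of an acyl group around a cyclopentadiene ring.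

From the structures one would expect the formyl carbon to move easily. The forecaster reasoned that its carbon-oxygen pi system could accept electron density from the diene as the old bond loosened. It thought the formyl carbon could pass through a three-center arrangement with ease. A plain alkyl group should cost far more on the same move, so the barrier here should stay well under that. The forecaster argued that both bonds shared the same migrating atom and the same diene, so the two changes should progress together. It expected no intermediate and a path in one stage. The forecaster judged reactant and product nearly equivalent, so the transition state should sit close to the middle of the path.

Now the path, from the reactant end. What follows is electronic energy at B3LYP-D3(BJ)/def2-SVP in the gas phase, with each barrier counted from the minimum at the reactant end of the path, wherever nothing else is named. The bond orders are of Wiberg's kind, in the IAO basis.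

Watch C5 between C4 and C7: 25% into the stretch of the path in which the bonds change, the electronic energy at B3LYP-D3(BJ)/def2-SVP in the gas phase stands at 6.0 kcal/mol above the minimum at the reactant end of the path; C5-C7 is 2.13 Å long (bond order 0.15), C5-C4 is 1.61 Å long (0.80).

Where does the transition state lie? The transition state comes at 50% of the stretch of the path in which the bonds change. On position, the blind forecast that the transition state would be central holds: at the transition state the two forming and breaking bonds stand, on average, at 50% of their change in bond order; under 40% counts as early and over 60% as late, so it is central; the per cent of the stretch measures something else, the place on the way.

How high is the saddle? The calculation gives a barrier of 13.4 kcal/mol in electronic energy above the minimum at the reactant end of the path at ωB97M-V/def2-TZVP//B3LYP-D3(BJ)/def2-SVP in the gas phase. The path's own profile has a barrier of 12.7 kcal/mol in electronic energy above the minimum at the reactant end of the path at B3LYP-D3(BJ)/def2-SVP in the gas phase. The blind forecast of 18.0 kcal/mol for the barrier in electronic energy above the minimum at the reactant end of the path at B3LYP-D3(BJ)/def2-SVP in the gas phase came out 5.3 kcal/mol too high. Shape of the profile: the blind forecast that the path would run in one stage holds: the path has a single stage.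

Where does each bond reach the midpoint of its change? C5-C7 reaches half of its change at 52% of the stretch of the path in which the bonds change, and C5-C4 reaches half of its change at 49% of that stretch. The blind forecast that the two bonds would change together along the path is left without a verdict here.

Back to C5 and its contacts to C7 and C4: 100% into the stretch of the path in which the bonds change, the electronic energy at B3LYP-D3(BJ)/def2-SVP in the gas phase stands at 1.5 kcal/mol above the minimum at the reactant end of the path; C5-C7 is 1.58 Å long (bond order 0.85), C5-C4 is 2.23 Å long (0.10). The point at 100% of that stretch is not the path's end: its energy stands 2.2 kcal/mol above the minimum at the product end of the path. The whole path has a reaction energy that comes to -0.7 kcal/mol in electronic energy between the minima at the two ends of the path at B3LYP-D3(BJ)/def2-SVP in the gas phase.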